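Look at `C[C:2](=O)[NH:1]C[C:7](N)=[O:4]` with me and read off what sits where. N1 is the nitrogen of the acetamide end: it carries one hydrogen, it is bonded to the carbonyl carbon C2, and on its other side stands a methylene group. C2 bears a methyl group and its own carbonyl oxygen. That same methylene group links N1 to C7, the carbon of the primary amide, which holds an amino group and the oxygen O4.

Now turn to the product, `C[C:2](=O)[O:4][C@:7]1(N)C[NH:1]1`. What has happened to the acetyl group? It has left the nitrogen and sits on oxygen. The bond N1-C2 breaks, and C2-O4 forms, so the acetyl carbon is now part of an ester group. What does N1 do with the valence that is set free? It takes hold of C7: the bond N1-C7 forms. N1, the methylene carbon and C7 are then joined in a circle, so the product contains a three-membered ring with nitrogen in it. C7-O4 drops to a single bond, and C7 ends with four single bonds and becomes a stereocentre.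

Which atoms have to meet at the saddle point? N1, C2, O4 and C7, and there the reacting atoms form a ring of four atoms.

That much you can read from the drawings. The questions that stay open are these. How high is the barrier of such a step? How different is the number when the energy is taken at another level, and what is the part of the dispersion term? Before any energy, you need the convention: the level is B3LYP-D3(BJ)/def2-SVP in the gas phase and the energies are given in electronic energy, unless something else is named; a barrier is counted from the minimum at the reactant end of the path.

Now the barrier itself, with both other levels taken as single points: with the saddle point and the minima on both sides kept as optimised at B3LYP-D3(BJ)/def2-SVP, the barrier in electronic energy above the minimum at the reactant end of the path in the gas phase comes to 79.3 kcal/mol at B3LYP-D3(BJ)/def2-SVP, 80.9 kcal/mol at B3LYP/def2-SVP and 79.1 kcal/mol at ωB97M-V/def2-TZVP.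

And where does the step end? The calculation finds a reaction energy in electronic energy between the minima at the two ends of the path at B3LYP-D3(BJ)/def2-SVP in the gas phase that comes to 51.9 kcal/mol. Leave the dispersion term out, and you have a reaction energy in electronic energy between the minima at the two ends of the path at B3LYP/def2-SVP//B3LYP-D3(BJ)/def2-SVP in the gas phase that comes to 51.9 kcal/mol. The third level yields a reaction energy in electronic energy between the minima at the two ends of the path at ωB97M-V/def2-TZVP//B3LYP-D3(BJ)/def2-SVP in the gas phase that comes to 48.0 kcal/mol.

Back to the barrier, and to the shifts against the level of the geometry. For the dispersion term, at B3LYP-D3(BJ)/def2-SVP, in electronic energy, the D3(BJ) dispersion term lowers the barrier, counted from the minimum at the reactant end of the path, by 1.6 kcal/mol. For the third level, in electronic energy in the gas phase, the change from B3LYP-D3(BJ)/def2-SVP to ωB97M-V/def2-TZVP//B3LYP-D3(BJ)/def2-SVP moves the barrier, counted from the minimum at the reactant end of the path, by 0.3 kcal/mol, which counts as about the same.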